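Look at the step as drawn, `COC[N+:4](=[CH2:9])[C-:8](C(C)=O)[C:5](C)=[O:3]>>COC[N:4]1[CH2:9][O:3][C:5](C)=[C:8]1C(C)=O`, and ask which bonds have to be made and which have to be broken. One bond is made: C9-O3 forms, joining the methylene end on N4 to the carbonyl oxygen on C5. Which bond breaks outright? None does; the rest is a reshuffling of bonds between atoms that stay joined. N4-C9 drops to a single bond. C5-O3 drops to a single bond. C8-C5 rises to a double bond. The formal charges on N4 and C8 are gone on the right, and the drawn product carries a ring of five atoms: N4, C9, O3, C5 and C8. The second carbonyl group on C8 stands in both structures.

The step drawn here, read from left to right, is a ring closure of an acyl azomethine ylide to a 4-oxazoline.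

Where do the structures of the calculation come from? The saddle point and the minima on both sides were optimised at B3LYP-D3(BJ)/def2-SVP, and every other level here is a single-point energy on those structures. The saddle point has the s-cis shape: the non-reacting carbonyl group on C8 has its oxygen on the same side of its bond to C8 as the forming double bond C8-C5.

Two questions are open. How high is the barrier at each level, and how much energy does the whole step release?

To begin with, unless something else is named, an energy here is an electronic energy at B3LYP-D3(BJ)/def2-SVP in the gas phase, and a barrier is counted from the reactant at its lowest located minimum. On that footing the calculation gives a barrier in electronic energy above the reactant at its lowest located minimum at B3LYP-D3(BJ)/def2-SVP in the gas phase that comes to 1.2 kcal/mol. Now take the single points, one level at a time. The first of them gives a barrier in electronic energy above the reactant at its lowest located minimum at M06-2X/6-311+G(d,p)//B3LYP-D3(BJ)/def2-SVP in the gas phase that comes to 3.0 kcal/mol. Next comes a barrier in electronic energy above the reactant at its lowest located minimum at ωB97X-D/def2-TZVP//B3LYP-D3(BJ)/def2-SVP in the gas phase that comes to 1.3 kcal/mol. The remaining level yields a barrier in electronic energy above the reactant at its lowest located minimum at ωB97M-V/def2-TZVP//B3LYP-D3(BJ)/def2-SVP in the gas phase that comes to 0.9 kcal/mol.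

What about the two ends of the step? The geometry's own level gives a reaction energy of -13.8 kcal/mol in electronic energy between the separate, relaxed molecules of the two sides at B3LYP-D3(BJ)/def2-SVP in the gas phase. With the first single point you get a reaction energy of -18.0 kcal/mol in electronic energy between the separate, relaxed molecules of the two sides at M06-2X/6-311+G(d,p)//B3LYP-D3(BJ)/def2-SVP in the gas phase. Then there is a reaction energy of -18.5 kcal/mol in electronic energy between the separate, relaxed molecules of the two sides at ωB97X-D/def2-TZVP//B3LYP-D3(BJ)/def2-SVP in the gas phase. The remaining level has a reaction energy of -19.5 kcal/mol in electronic energy between the separate, relaxed molecules of the two sides at ωB97M-V/def2-TZVP//B3LYP-D3(BJ)/def2-SVP in the gas phase.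

How far does each barrier lie from the geometry's own level? Go through them in the same order. Set against B3LYP-D3(BJ)/def2-SVP, M06-2X/6-311+G(d,p)//B3LYP-D3(BJ)/def2-SVP raises the barrier, counted from the reactant at its lowest located minimum, by 1.8 kcal/mol, both in electronic energy in the gas phase. For the next level, set against B3LYP-D3(BJ)/def2-SVP, ωB97X-D/def2-TZVP//B3LYP-D3(BJ)/def2-SVP moves the barrier, counted from the reactant at its lowest located minimum, by 0.1 kcal/mol, which counts as about the same, both in electronic energy in the gas phase. And for the remaining one, set against B3LYP-D3(BJ)/def2-SVP, ωB97M-V/def2-TZVP//B3LYP-D3(BJ)/def2-SVP moves the barrier, counted from the reactant at its lowest located minimum, by 0.3 kcal/mol, which counts as about the same, both in electronic energy in the gas phase.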